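In the diazo compound `C[CH:8]=[N+:7]=[N-:4]`, C8 carries a methyl group and a hydrogen and is joined to N7, which bears the formal positive charge; the terminal N4 bears the formal negative charge. In the alkyne `C[C:9]#[C:6]c1ccccn1`, C9 carries a methyl group, while C6 carries a pyridine ring through the ring carbon next to the ring nitrogen. The step as drawn is `C[CH:8]=[N+:7]=[N-:4].C[C:9]#[C:6]c1ccccn1>>C[C@@H:8]1[N:7]=[N:4][C:6](c2ccccn2)=[C:9]1C`. The step drawn here, read from left to right, is a 1,3-dipolar cycloaddition of a diazo compound to an alkyne. Two bonds form, C8-C9 and N4-C6, and these close a ring of five atoms in the product, with C8, N7, N4, C6 and C9 as its members. C8-N7 drops to a single bond. C9-C6, a triple bond in the alkyne, is a double bond in the product, where C8 keeps its methyl group and its hydrogen.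

The saddle point and the minima on both sides were optimised at B3LYP-D3(BJ)/def2-SVP, and the reacting atoms form a ring of five atoms at that saddle point. Every other level taken up here is a single point on those structures. How high is the barrier on these structures, what is the reaction energy, and how far do both numbers differ from level to level? Here the level is B3LYP-D3(BJ)/def2-SVP in the gas phase, energies are told in electronic energy and a barrier is measured from the separated molecules, save where something else is named. The geometry's own level gives a barrier of 12.3 kcal/mol above the separated molecules, in electronic energy at B3LYP-D3(BJ)/def2-SVP in the gas phase. For the whole step, it gives a reaction energy of -59.6 kcal/mol between the separate, relaxed molecules of the two sides, in electronic energy at B3LYP-D3(BJ)/def2-SVP in the gas phase.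

The single point at B3LYP/6-31G(d) comes next. Its result for the saddle point is a barrier of 18.2 kcal/mol above the separated molecules, in electronic energy at B3LYP/6-31G(d)//B3LYP-D3(BJ)/def2-SVP in the gas phase. The two sides of the step lie apart by a reaction energy of -54.5 kcal/mol between the separate, relaxed molecules of the two sides, in electronic energy at B3LYP/6-31G(d)//B3LYP-D3(BJ)/def2-SVP in the gas phase. In terms of the shift, set against B3LYP-D3(BJ)/def2-SVP, B3LYP/6-31G(d)//B3LYP-D3(BJ)/def2-SVP raises the barrier, counted from the separated molecules, by 5.9 kcal/mol; both barriers are in electronic energy in the gas phase.

The basis set stays in place for B3LYP-D3(BJ)/6-31G(d), the next single point. This level yields a barrier of 11.0 kcal/mol above the separated molecules, in electronic energy at B3LYP-D3(BJ)/6-31G(d)//B3LYP-D3(BJ)/def2-SVP in the gas phase. The step as a whole comes out with a reaction energy of -62.4 kcal/mol between the separate, relaxed molecules of the two sides, in electronic energy at B3LYP-D3(BJ)/6-31G(d)//B3LYP-D3(BJ)/def2-SVP in the gas phase. Its shift is plain as well: set against B3LYP-D3(BJ)/def2-SVP, B3LYP-D3(BJ)/6-31G(d)//B3LYP-D3(BJ)/def2-SVP lowers the barrier, counted from the separated molecules, by 1.3 kcal/mol; both barriers are in electronic energy in the gas phase.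

One single point remains in this series. The saddle point here lies at a barrier of 15.5 kcal/mol above the separated molecules, in electronic energy at ωB97M-V/def2-TZVP//B3LYP-D3(BJ)/def2-SVP in the gas phase. The ring product stands at a reaction energy of -61.4 kcal/mol between the separate, relaxed molecules of the two sides, in electronic energy at ωB97M-V/def2-TZVP//B3LYP-D3(BJ)/def2-SVP in the gas phase. For this last single point, set against B3LYP-D3(BJ)/def2-SVP, ωB97M-V/def2-TZVP//B3LYP-D3(BJ)/def2-SVP raises the barrier, counted from the separated molecules, by 3.2 kcal/mol; both barriers are in electronic energy in the gas phase.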